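Which bonds have to be made and which broken is read off the reaction as drawn: `[NH:4]=[CH2:9].O[NH:1][CH:3]1C[CH2:6]1>>O/[N:1]=[CH:3]\C[CH2:6][CH2:9][NH2:4]`. A class means here the same pattern of bonds that form, break or change their order, between the same elements; its members are steps of two public data sets, computed anew. C9-C6 and N4-H1 have to form, and C6-C3 and N1-H1 have to break. In the same step C3-N1 rises to a double bond and C9-N4 drops to a single bond. One reactant is methanimine: the methylene carbon C9, with two hydrogens, is joined by a double bond to N4, which carries one hydrogen. The other reactant is a hydroxylamine built on a cyclopropane ring. Its nitrogen, N1, carries a hydroxyl group, the hydrogen H1 and the ring carbon C3. The three-membered ring consists of C3, which bears N1 and one hydrogen, the methylene carbon C6, and a second, unlabelled methylene carbon. The hydroxyl group stays on N1 throughout. The ring bond C6-C3 is the one that breaks; the unlabelled methylene carbon stays bonded to both C3 and C6, so the three ring carbons become an open chain. Hydrogen H1 leaves N1 and arrives on N4 in the same step in which C6 leaves C3 and joins C9. At the saddle point the reacting atoms N1, C3, C6, C9, N4 and H1 form a ring of six atoms. The product is an open-chain oxime with an amino group at the other end of the chain: the new bond C9-C6 links the former ring carbons to the former imine carbon, C3 now bears one hydrogen and a double bond to N1, and N4 now bears two hydrogens, the former H1 among them. The geometries come from B3LYP-D3(BJ)/def2-SVP; the barriers, electronic energies in the gas phase, count from the separated molecules. The barrier of this step: 37.9 kcal/mol at M06-2X/def2-TZVP; 38.8 kcal/mol at ωB97M-V/def2-TZVP; the move, +0.9 kcal/mol. In its class, 88 steps computed alike, the same change comes to +1.9 kcal/mol in the median and to between +0.4 kcal/mol and +2.6 kcal/mol in eight of ten: this step lies inside that span. The barrier at M06-2X/def2-TZVP with the class's median added came within 1.5 kcal/mol of the barrier at ωB97M-V/def2-TZVP in eight of ten or more of these steps: allow for as much on a next step of the class. For this step too the sum came within the allowance: 39.8 kcal/mol, 1.0 kcal/mol from its barrier at ωB97M-V/def2-TZVP; taken as it is, the barrier at M06-2X/def2-TZVP misses that at ωB97M-V/def2-TZVP by 0.9 kcal/mol; this step is itself among the 88 steps counted.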